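Look first at what sits on the reacting atoms. In `Cl/[CH:7]=[CH:6]/[CH:4]=[CH2:9]` a chlorine stands on C7, while C9 at the other end of the four-carbon chain is a plain methylene end. In `CN(C)C(=O)[CH:5]=[CH2:2]` the carbonyl carbon of the dimethylamide group is attached to C5, and C2 is a methylene end. What has to happen to reach `CN(C)C(=O)[C@H:5]1[CH2:9][CH:4]=[CH:6][C@@H:7](Cl)[CH2:2]1`? C9-C5 forms and C7-C2 forms, so a ring of six atoms closes. C4-C6 rises to a double bond. C9-C4 drops to a single bond, C6-C7 drops to a single bond, and C5-C2 drops to a single bond. The transition state treated here is the endo one, with the amide carbonyl group s-cis to the C5-C2 double bond.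

How high would you put the climb from the drawings alone? The forecaster reasoned that the amide nitrogen feeds its lone pair back into the carbonyl group, so that the alkene should be a weaker acceptor than that of an ester. The forecaster thought the chlorine-bearing end of the chain should be the nucleophilic one (probably a mistake, as chlorine is a weak pi donor and should give that role to the far end, C9), and so it reasoned that joining C7 to the electrophilic end of the alkene should bring the barrier down somewhat. For the reaction energy, the forecaster argued that trading two pi bonds for two sigma bonds should release much energy.

Now you need a convention: what follows is electronic energy at ωB97M-V/def2-TZVP on geometries from B3LYP-D3(BJ)/def2-SVP in the gas phase wherever nothing else is named, with each barrier counted from the separated molecules. The calculation gives a barrier of 17.0 kcal/mol in electronic energy above the separated molecules at ωB97M-V/def2-TZVP//B3LYP-D3(BJ)/def2-SVP in the gas phase. On the height of the climb, the blind forecast of 19.0 kcal/mol for the barrier in electronic energy above the separated molecules at ωB97M-V/def2-TZVP//B3LYP-D3(BJ)/def2-SVP in the gas phase came out 2.0 kcal/mol too high, which counts as a hit. On the energy of the whole step, the blind forecast of -38.0 kcal/mol for the reaction energy in electronic energy between the separate, relaxed molecules of the two sides at ωB97M-V/def2-TZVP//B3LYP-D3(BJ)/def2-SVP in the gas phase came out 9.6 kcal/mol too high.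

Which other numbers carry the name barrier for this saddle point? Start with the kind of energy: going from electronic energy to electronic energy with zero-point energy raises the barrier, counted from the separated molecules, by 1.9 kcal/mol. The enthalpy of activation is the difference in enthalpy between the transition state and the starting molecules, thermal energy included. Here going from electronic energy to enthalpy moves the barrier, counted from the separated molecules, by 0.9 kcal/mol, which counts as about the same. Next, going from electronic energy to free energy (harmonic, 1 atm) raises the barrier, counted from the separated molecules, by 15.7 kcal/mol. With the low modes treated differently, the calculation gives a barrier of 33.3 kcal/mol in free energy (low modes after Grimme, 1 atm) above the separated molecules at ωB97M-V/def2-TZVP//B3LYP-D3(BJ)/def2-SVP in the gas phase. Change the standard state and you find a barrier of 30.9 kcal/mol in free energy (harmonic, 1 M) above the separated molecules at ωB97M-V/def2-TZVP//B3LYP-D3(BJ)/def2-SVP in the gas phase.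

And if you keep the geometry but change the level? Then the same saddle point gives a barrier in electronic energy above the separated molecules in the gas phase of 10.5 kcal/mol at B3LYP-D3(BJ)/def2-SVP, 13.2 kcal/mol at M06-2X/def2-SVP, 8.8 kcal/mol at PBE0-D3(BJ)/def2-SVP, 13.4 kcal/mol at ωB97M-V/def2-SVP and 17.0 kcal/mol at ωB97M-V/def2-TZVP. Against the geometry's own level, going from B3LYP-D3(BJ)/def2-SVP to M06-2X/def2-SVP//B3LYP-D3(BJ)/def2-SVP, in electronic energy in the gas phase, raises the barrier by 2.7 kcal/mol. For another functional, going from B3LYP-D3(BJ)/def2-SVP to PBE0-D3(BJ)/def2-SVP//B3LYP-D3(BJ)/def2-SVP, in electronic energy in the gas phase, lowers the barrier by 1.7 kcal/mol. Finally, going from B3LYP-D3(BJ)/def2-SVP to ωB97M-V/def2-SVP//B3LYP-D3(BJ)/def2-SVP, in electronic energy in the gas phase, raises the barrier by 2.9 kcal/mol.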